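`C[N+:7](C)([O-:1])[CH2:3]/[CH:9]=[CH:5]/c1ccoc1>>C[N:7](C)[O:1][C@H:5](c1ccoc1)[CH:9]=[CH2:3]`

`C[N+:7](C)([O-:1])[CH2:3]/[CH:9]=[CH:5]/C1CC1>>C[N:7](C)[O:1][C@@H:5](C1CC1)[CH:9]=[CH2:3]`

The two reactions shown share their class: either one, taken from left to right as drawn, is a [2,3]-Meisenheimer rearrangement of an allylic amine oxide.

One change between the two structures: the group on C5. It is a 3-furyl ring, five-membered with one oxygen, in the 3-furyl member, and a cyclopropyl ring, three carbons, in the cyclopropyl member. From here on, both members at once.

Left-hand side: an allylic amine oxide. N7 has a formal plus charge and carries two methyl groups, O1 with a formal minus charge, and C3. C3 is a methylene joined to C9, and C9 is double-bonded to C5. Right-hand side: a neutral N7 bonded to O1, with O1 on C5, and C5 bearing a vinyl group that ends in the methylene C3; neither formal charge is left.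

Bond changes: C5-O1 forms, and C3-N7 breaks. C9-C3 rises to a double bond, and C5-C9 drops to a single bond.

The changed group sits directly on C5, an atom whose bonds change, on both sides. On the left-hand side, C5 is an alkene carbon, two bonds from C3. On the right-hand side, C5 is the carbon bonded to O1.

Either member's reaction energy is a difference between the reactant and the product, each at its lowest located minimum: right-hand side less left-hand side; a difference of 1.0 kcal/mol or less is too close to call; above that, the lower reaction energy is the more negative or less positive one; the four numbers rest on the structures optimised at B3LYP-D3(BJ)/def2-SVP; only the level changes; the reaction energies stay electronic and in the gas phase.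

The reaction energies at B3LYP-D3(BJ)/def2-SVP are -10.3 kcal/mol (the 3-furyl member) and -14.2 kcal/mol (the cyclopropyl member); the two differ by 3.9 kcal/mol, with the cyclopropyl member the lower.

For the reaction energy at ωB97M-V/def2-TZVP the calculation returns -8.6 kcal/mol for the 3-furyl member and -12.3 kcal/mol for the cyclopropyl member: the cyclopropyl member is lower in reaction energy by 3.7 kcal/mol.

Subtracting the 3-furyl member's reaction energy from the cyclopropyl member's gives the energy of a formal exchange: the cyclopropyl member's reaction forwards, the 3-furyl member's backwards.

The 3-furyl member's reaction energy shifts by +1.7 kcal/mol between B3LYP-D3(BJ)/def2-SVP and ωB97M-V/def2-TZVP; the cyclopropyl member's shifts by +1.9 kcal/mol; the difference between the two changes by 0.2 kcal/mol, from -3.9 kcal/mol to -3.7 kcal/mol.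

Within the class (128 counted pairs from 81 reactions), by size, reaction energies shift by 2.7 kcal/mol in the median and differences change by 0.7 kcal/mol; eight in ten differences change by no more than 1.2 kcal/mol; a lower member is named at B3LYP-D3(BJ)/def2-SVP in 81 pairs; at ωB97M-V/def2-TZVP that member stays lower in 63, gives way in none, and the call is too close in 18; this pair is one of the pairs counted for the class.

For one more pair from the class, the difference at ωB97M-V/def2-TZVP can be put equal to the one at B3LYP-D3(BJ)/def2-SVP, a rule that is off by 1.2 kcal/mol or less eight times out of ten; of the 81 ranked pairs the ranking survives in 63; for a single reaction energy the median shift is 2.7 kcal/mol: at least twice a difference's 0.7 kcal/mol; whether either level is right in itself, these counts do not say.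

For this pair the rule is off by 0.2 kcal/mol, a miss within the 1.2 kcal/mol that covers eight pairs in ten; and the cyclopropyl member keeps the lower reaction energy from B3LYP-D3(BJ)/def2-SVP to ωB97M-V/def2-TZVP.

How often such an estimate holds was counted on some computed cases of the class; for further cases it may hold less often.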